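`O[C@@H]1C[C@:9]1([OH:7])[CH3:4]`

Notes to self. The ring of reacting atoms at the saddle point has four members, H7, O7, C9 and C4, in the step `O[C@@H]1C[C@:9]1([OH:7])[CH3:4]>>[CH4:4].O[C@@H]1C[C:9]1=[O:7]`. In this step, as in every member of its class, a carbon-hydrogen bond forms, a carbon-carbon bond breaks, a hydrogen-oxygen bond breaks and a carbon-oxygen single bond becomes a double bond; the members are steps that start from one molecule, all from two public data sets and recomputed here. The sorting looks at the changing bonds and at which of them share an atom, at nothing beyond in the molecule; the members hold up to 10 non-hydrogen atoms.

The reactant `O[C@@H]1C[C@:9]1([OH:7])[CH3:4]` is a cyclopropane. C9 carries no hydrogen: its four bonds go to the two ring neighbours, to O7 of a hydroxyl group and to C4 of a methyl group. One ring neighbour of C9 is a methylene; the other bears a second hydroxyl group and one hydrogen. H7 is the hydrogen of the hydroxyl group on C9. C4 is a methyl carbon with three hydrogens, and its one bond to a heavy atom is C4-C9. O7-H7 breaks, and C9-O7 rises to a double bond. C4-C9 breaks, and C4-H7 forms on the methyl carbon. What is new comes in two places: C4 now bears four hydrogens, the former H7 among them, as methane `C`; C9 is now the carbonyl carbon of a cyclopropanone, `[O:7]=[C:9]1C[C@H]1O`, bonded to O7 and its two ring neighbours.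

The two barriers are taken from the minimum at the reactant end of the path; one level serves throughout, B3LYP-D3(BJ)/def2-SVP in the gas phase, for geometries and harmonic frequencies too; in this class one molecule passes through the saddle point. At absolute zero the vibrations still hold energy, the zero-point energy; its change up to the saddle point corrects the electronic barrier. For this step the calculation gives 94.1 kcal/mol in electronic energy and 88.8 kcal/mol with zero-point energy: its correction is -5.3 kcal/mol. In the 191 steps counted for this class the median correction is -4.9 kcal/mol, four in five from -5.7 kcal/mol to -3.9 kcal/mol; this step's correction lies inside that range. A margin of 1.0 kcal/mol around the electronic barrier less 4.9 kcal/mol took in at least four in five of these steps: keep it for a further step. 94.1 kcal/mol less 4.9 kcal/mol leaves 89.2 kcal/mol; computed: 88.8 kcal/mol; the gap, 0.4 kcal/mol, lies inside the margin.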